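Which bonds have to be made and broken, by atom label, in `O=c1o[cH:1][c:9](C(F)(F)F)[cH:5][cH:3]1.COB(OC)[C:2]#[CH:7]>>COB(OC)[C:2]1=[CH:7][C@@H:3]2C(=O)O[C@H:1]1[C:9](C(F)(F)F)=[CH:5]2`? C3-C7 and C1-C2 form, and none breaks.

As drawn, from left to right, this step is a Diels-Alder reaction of a 2-pyrone with an alkyne.

What are the two molecules? The pyrone `O=c1o[cH:1][c:9](C(F)(F)F)[cH:5][cH:3]1` is a six-membered ring of five carbons and one oxygen, with a carbonyl group on a carbon next to that oxygen. C1 is the ring carbon on the other side of the oxygen, and C3 is the ring carbon bonded to the carbonyl carbon. C9 and C5 lie between them, in the chain C1, C9, C5, C3. The alkyne `COB(OC)[C:2]#[CH:7]` has its triple bond between C7 and C2.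

What sits at these atoms? C1, C3 and C5 each carry one hydrogen, and C9 carries the trifluoromethyl group. C2 carries a boron atom with two methoxy groups, and C7 carries one hydrogen.

What becomes of the bonds between them? C3-C5 drops to a single bond. C9-C1 drops to a single bond as well. C5-C9 rises to a double bond. C7-C2 is a triple bond in the alkyne and a double bond in the product.

What does the product look like? In `COB(OC)[C:2]1=[CH:7][C@H:3]2[CH:5]=[C:9](C(F)(F)F)[C@@H:1]1OC2=O` a six-membered carbon ring runs through C1, C2, C7, C3, C5 and C9. The carbonyl carbon and the oxygen of the old ring bridge C3 and C1, and both of these atoms are stereocentres as drawn.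

Every barrier here is an electronic energy at B3LYP-D3(BJ)/def2-SVP; the structures are the gas-phase ones throughout, and a solvent model is laid on them in single-point calculations; every barrier is taken from the separated molecules.

This step's barrier stands at 14.3 kcal/mol in the gas phase and at 15.3 kcal/mol in a conductor-like polarizable continuum model of toluene, and the shift is +1.0 kcal/mol.

Among the steps counted for the class, 389 in all, eight of ten shifts lie from +0.3 kcal/mol to +1.2 kcal/mol, around a median of +0.7 kcal/mol; this step is one of the counted; it lies within that span.

If a further step of this class is in question, to get the barrier in the conductor-like model of toluene, add 0.7 kcal/mol to the one in the gas phase, the margin being 0.5 kcal/mol, the span's greatest distance from the median; the margin tells how well the one medium's barrier can stand in for the other's, nothing on the continuum model's accuracy; more than half of the median shift is margin here (0.5 kcal/mol of 0.7 kcal/mol): the direction carries to a further step, the size much less so.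

On the present step 14.3 kcal/mol plus 0.7 kcal/mol comes out at 15.0 kcal/mol; the barrier computed in the conductor-like model of toluene is 15.3 kcal/mol, so that 0.3 kcal/mol lies between the two, inside the margin; without the 0.7 kcal/mol of the rule the gap is 1.0 kcal/mol.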